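What does the barrier of this ring closure come to in two kinds of calculation on the same geometries, and what do I allow for on a next step of its class?

Good question, and the place to begin is the drawing, `O=[C:7]=[CH:8]/[CH:9]=[CH:6]\[CH:1]=[CH:3]/c1ccccn1>>O=[C:7]1[CH:8]=[CH:9][CH:6]=[CH:1][C@H:3]1c1ccccn1`, with what sits at its two reacting atoms. C7 is the carbonyl carbon of a ketene: it carries the oxygen by a double bond and is joined to C8 by another double bond. C3 stands at the other end of the chain and carries one hydrogen and a pyridine ring, attached through the ring carbon next to the nitrogen.

As drawn, from left to right, this step is a six-electron ring closure of a dienylketene to a cyclohexa-2,4-dienone.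

Between those ends, C8 is singly bonded to C9, C9 and C6 share a double bond, C6 and C1 a single bond, and C1 and C3 a double bond. The new bond C7-C3 forms between the two ends of that chain. C7-C8 drops to a single bond, C8-C9 rises to a double bond, C9-C6 drops to a single bond, C6-C1 rises to a double bond, and C1-C3 drops to a single bond. The product has a new six-membered carbon ring, in which C7 bears the carbonyl oxygen and C3, now a stereocentre, bears its hydrogen and the pyridine ring.

Gas phase, electronic energies, barriers from the reactant at its lowest located minimum; the geometries come from B3LYP-D3(BJ)/def2-SVP.

17.6 kcal/mol at B3LYP-D3(BJ)/def2-SVP, 18.7 kcal/mol at B3LYP-D3(BJ)/def2-TZVP: this step's barrier moves by +1.1 kcal/mol between the two.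

The 115 steps of its class computed alike show +1.3 kcal/mol in the median for that change, eight of ten between +0.9 kcal/mol and +1.8 kcal/mol: this step lies inside that span.

Take the barrier at B3LYP-D3(BJ)/def2-SVP of a next step computed alike and add the median of its class; the barrier at B3LYP-D3(BJ)/def2-TZVP should lie within 0.5 kcal/mol of that: eight of ten or more of the counted steps lay inside.

Taken as it is, this step's barrier at B3LYP-D3(BJ)/def2-SVP misses the one at B3LYP-D3(BJ)/def2-TZVP by 1.1 kcal/mol; with the median added it reads 18.9 kcal/mol and misses by 0.2 kcal/mol: within the allowance.

This step belongs to the 115 steps counted.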